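A: Both paths start from one molecule, `O=[C:5]1[CH:3]=[C:2](c2cccnc2)[C@H:1]1Cl`, a four-membered ring that carries a chlorine and a pyridine ring.

B: Where do the labels fall?

A: C5 is the carbonyl carbon, joined to C3 and to C1. C3 and C2 share the ring double bond. C2 bears the pyridine ring, and C1 bears the chlorine and a hydrogen.

B: And what has to happen to it? Draw it for me.

A: Here is one of the two reactions: `O=[C:5]1[CH:3]=[C:2](c2cccnc2)[C@H:1]1Cl>>O=[C:5]=[CH:3]/[C:2](c1cccnc1)=[CH:1]\Cl`. One bond breaks, C5-C1, and the ring opens. In the same step C5-C3 rises to a double bond, C2-C1 rises to a double bond, and C3-C2 drops to a single bond.

B: Does anything else change? Does a hydrogen move?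

A: As drawn, no. C1 keeps its chlorine and its hydrogen, C2 keeps the pyridine ring, and C5 keeps its oxygen, with the carbon-oxygen double bond drawn on both sides.

B: So the other path breaks the same bond. What tells the two apart?

A: The name of the alkene. One path gives the E-alkene `O=[C:5]=[CH:3]/[C:2](=[CH:1]\Cl)c1cccnc1`, and the other gives the Z-alkene `O=[C:5]=[CH:3]/[C:2](=[CH:1]/Cl)c1cccnc1`. The two products differ in the arrangement about C2-C1. One convention before any bond change is weighed: by bond order is meant the Wiberg bond order in the IAO basis, at B3LYP-D3(BJ)/def2-SVP.

B: Then three questions stand open. How far has C5-C1 stretched at each transition state? How high is each barrier? Which path has the lower one?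

A: Take the E-alkene path. Its optimised transition state has C5-C1 at 2.16 Å at the E-alkene transition state. Now the other path: the calculation locates C5-C1 at 2.11 Å at the Z-alkene transition state.

B: Those are geometries. What about energies?

A: We need the convention for those too: unless something else is named, barriers are counted from the reactant at its lowest located minimum and given in electronic energy, in the gas phase, at ωB97M-V/def2-TZVP//B3LYP-D3(BJ)/def2-SVP.

B: How high are the two barriers, then?

A: In the calculation, from the Z-alkene path to the E-alkene path the barrier in electronic energy above the reactant at its lowest located minimum at ωB97M-V/def2-TZVP//B3LYP-D3(BJ)/def2-SVP in the gas phase goes up by 8.3 kcal/mol, from 26.2 kcal/mol to 34.5 kcal/mol.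

B: And the verdict?

A: The Z-alkene path is favoured over the E-alkene path, of the paths computed.

B: What sets the two transition states apart? Start with the breaking bond.

A: C5-C1 at the E-alkene transition state, 2.16 Å, is longer than that bond at the Z-alkene transition state, 2.11 Å.

B: Where does each one stand along its own path?

A: The Z-alkene transition state is central, and the E-alkene transition state is late.

B: Now the far side of each path. What about the two products?

A: For the two alkenes, the reaction energy in electronic energy between the reactant and the product, each at its lowest located minimum at ωB97M-V/def2-TZVP//B3LYP-D3(BJ)/def2-SVP in the gas phase on the E-alkene path, -0.4 kcal/mol, is lower than that on the Z-alkene path, 2.0 kcal/mol.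

B: One last probe. How do the barriers read at the level of the geometries?

A: There, the barrier in electronic energy above the reactant at its lowest located minimum at B3LYP-D3(BJ)/def2-SVP in the gas phase on the Z-alkene path, 23.5 kcal/mol, is lower than that on the E-alkene path, 32.5 kcal/mol.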